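How high is the barrier for this bicyclic adduct to lose carbon dioxide, and from where is that barrier counted?

Start with the drawing: `C[C:10]1=[C:11](Br)[C@@H:3]2[CH:9]=[CH:4][C@H:1]1[C:7](=O)[O:6]2>>O=[C:7]=[O:6].C[c:10]1[cH:1][cH:4][cH:9][cH:3][c:11]1Br`. On the left, C1 carries the carbonyl carbon C7 and C3 carries the ring oxygen O6, so a bridge of one carbon and one oxygen spans the ring. Next to these bridgeheads stand C10, with a methyl group, and C11, with a bromine; C10 is bonded to C1 and C11 to C3. On the other side, C4 and C9 share a double bond and carry one hydrogen each.

The step drawn here, read from left to right, is a retro-Diels-Alder loss of carbon dioxide from the bicyclic adduct of a 2-pyrone and an alkyne.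

Two bonds break, C1-C7 and C3-O6. O6-C7 rises to a double bond. C7 leaves with both oxygens as `O=C=O`, and the six carbons C1, C4, C9, C3, C11 and C10 remain as the ring of `Cc1ccccc1Br`.

What would one expect with only these structures in hand? The forecaster reasoned that the closing benzene ring and the very stable carbon dioxide should more than repay the two lost bonds. It expected the step to be strongly downhill overall. The forecaster reasoned that the developing ring should already lower the saddle. It judged that the methyl group and the bromine would mostly come along for the ride.

Some bookkeeping comes first: energies are given in electronic energy at ωB97M-V/def2-TZVP//B3LYP-D3(BJ)/def2-SVP in the gas phase, unless something else is named, and a barrier is counted from the reactant at its lowest located minimum. For this saddle point the calculation arrives at a 19.9 kcal/mol barrier in electronic energy above the reactant at its lowest located minimum at ωB97M-V/def2-TZVP//B3LYP-D3(BJ)/def2-SVP in the gas phase. The blind forecast of 28.0 kcal/mol for the barrier in electronic energy above the reactant at its lowest located minimum at ωB97M-V/def2-TZVP//B3LYP-D3(BJ)/def2-SVP in the gas phase was 8.1 kcal/mol too high.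

Now the other part of your question. The path itself begins at a minimum of its own at the reactant end, and a count can start there as well. From that point the calculation has a 19.9 kcal/mol barrier in electronic energy above the minimum at the reactant end of the path at ωB97M-V/def2-TZVP//B3LYP-D3(BJ)/def2-SVP in the gas phase.

The same structures can also be priced by other methods. Keeping the structures of the saddle point and of the minima on both sides as B3LYP-D3(BJ)/def2-SVP gave them, the barrier in electronic energy above the reactant at its lowest located minimum in the gas phase is 15.3 kcal/mol at B3LYP-D3(BJ)/def2-SVP, 14.9 kcal/mol at B3LYP/6-31G(d), 20.5 kcal/mol at M06-2X/def2-TZVP, 19.0 kcal/mol at PBE0-D3(BJ)/def2-SVP and 19.9 kcal/mol at ωB97M-V/def2-TZVP. Each of these can be read against the level that produced the geometries. In electronic energy in the gas phase, the change from B3LYP-D3(BJ)/def2-SVP to B3LYP/6-31G(d)//B3LYP-D3(BJ)/def2-SVP moves the barrier, counted from the reactant at its lowest located minimum, by 0.4 kcal/mol, which counts as about the same. Next, in electronic energy in the gas phase, the change from B3LYP-D3(BJ)/def2-SVP to M06-2X/def2-TZVP//B3LYP-D3(BJ)/def2-SVP raises the barrier, counted from the reactant at its lowest located minimum, by 5.2 kcal/mol. Then, in electronic energy in the gas phase, the change from B3LYP-D3(BJ)/def2-SVP to PBE0-D3(BJ)/def2-SVP//B3LYP-D3(BJ)/def2-SVP raises the barrier, counted from the reactant at its lowest located minimum, by 3.7 kcal/mol.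

Last comes where the step leads. The step has a reaction energy of -46.9 kcal/mol in electronic energy between the minima at the two ends of the path at ωB97M-V/def2-TZVP//B3LYP-D3(BJ)/def2-SVP in the gas phase. The path also shows a reaction energy of -52.1 kcal/mol in electronic energy between the minima at the two ends of the path at B3LYP-D3(BJ)/def2-SVP in the gas phase. The calculation reaches a reaction energy of -43.5 kcal/mol in electronic energy between the separate, relaxed molecules of the two sides at ωB97M-V/def2-TZVP//B3LYP-D3(BJ)/def2-SVP in the gas phase. The blind forecast of -45.0 kcal/mol for the reaction energy in electronic energy between the separate, relaxed molecules of the two sides at ωB97M-V/def2-TZVP//B3LYP-D3(BJ)/def2-SVP in the gas phase was 1.5 kcal/mol too low, which counts as a hit.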